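`C[C:5](N)([CH3:3])[C:9](C)(C)[N:4](O)O`

Note to self on this step. C5 carries an amino group, a plain methyl and the methyl C3, and it is bonded to C9. C9 carries two more methyls and N4, the nitrogen with two hydroxyl groups. The reaction as drawn is `C[C:5](N)([CH3:3])[C:9](C)(C)[N:4](O)O>>C[C:5](N)([N:4](O)O)[C:9](C)(C)[CH3:3]`. Comparing the two sides, C3 ends up on C9 and N4 ends up on C5. So C9-C3 and C5-N4 form, while C5-C3 and C9-N4 break. The bond between the two central carbons is drawn on both sides, and the other groups stay where they were.

The forecaster reasoned that both groups would migrate across that central bond, each bridging it. It thought that N4 could bind both carbons at once through its lone pair. The forecaster argued that C3 would have no lone pair to bridge with and that its bridge would be costly. Nitrogen should then move more easily than the methyl group. The forecaster concluded that C5-N4 would start to form first and that C5-C3 would start to break only afterwards. The transition state was expected near the middle of the overall change. The forecaster pictured a path in two stages through one transition state. The forecaster expected the methyl bridge between two quaternary carbons to set the barrier.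

Now the calculation. Unless something else is named, an energy here is an electronic energy at B3LYP-D3(BJ)/def2-SVP in the gas phase, and a barrier is counted from the minimum at the reactant end of the path. By bond order is meant the Wiberg bond order in the IAO basis.

Start with C5-C3 and C9-N4: 1% into the stretch of the path in which the bonds change, the electronic energy at B3LYP-D3(BJ)/def2-SVP in the gas phase stands at 29.5 kcal/mol above the minimum at the reactant end of the path; C9-C3 is 2.48 Å long (bond order 0.01), C5-N4 is 2.72 Å long (0.00), C5-C3 is 1.63 Å long (0.95), C9-N4 is 1.85 Å long (0.79).

Where does the transition state lie? The transition state lies at 35% of the stretch of the path in which the bonds change. The climb comes out as an 86.9 kcal/mol barrier in electronic energy above the minimum at the reactant end of the path at B3LYP-D3(BJ)/def2-SVP in the gas phase. Beside it stands a 96.0 kcal/mol barrier in electronic energy above the minimum at the reactant end of the path at ωB97M-V/def2-TZVP//B3LYP-D3(BJ)/def2-SVP in the gas phase. The blind forecast of 52.0 kcal/mol for the barrier in electronic energy above the minimum at the reactant end of the path at B3LYP-D3(BJ)/def2-SVP in the gas phase was 34.9 kcal/mol too low.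

And the four bonds at that saddle point? 35% into the stretch of the path in which the bonds change, the electronic energy at B3LYP-D3(BJ)/def2-SVP in the gas phase stands at 86.9 kcal/mol above the minimum at the reactant end of the path; C9-C3 is 2.15 Å long (bond order 0.36), C5-N4 is 2.59 Å long (0.02), C5-C3 is 2.22 Å long (0.28), C9-N4 is 2.46 Å long (0.19). Which has come further there, C5-C3 or C5-N4? At the transition state, C5-C3 is further along than C5-N4. On where the saddle point sits, the blind forecast that the transition state would be central holds: judged by how far the bond changes have come, the transition state is central.

Do the bonds change together or one after the other? Along the path C5-N4 lags behind C9-N4. For the bonds that break, C9-N4 reaches half of its change at 24% of the stretch of the path in which the bonds change, and C5-C3 reaches half of its change at 28% of that stretch. For the bonds that form, C9-C3 reaches half of its change at 39% of that stretch, and C5-N4 reaches half of its change at 67% of that stretch. As to the sequence, the blind forecast that C5-N4 would change before C5-C3 along the path does not hold: along the path C5-C3 changes before C5-N4. The forecast that the path would run in two stages does not hold: the path runs in one stage.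

Now C5-N4 and C9-C3 once more: 99% into the stretch of the path in which the bonds change, the electronic energy at B3LYP-D3(BJ)/def2-SVP in the gas phase stands at 21.2 kcal/mol above the minimum at the reactant end of the path; C9-C3 is 1.55 Å long (bond order 0.99), C5-N4 is 1.84 Å long (0.71), C5-C3 is 2.55 Å long (0.01), C9-N4 is 2.79 Å long (0.01).

The point at 99% of that stretch is not the path's end: its energy stands 19.2 kcal/mol above the minimum at the product end of the path. The calculation gives a 2.0 kcal/mol reaction energy in electronic energy between the minima at the two ends of the path at B3LYP-D3(BJ)/def2-SVP in the gas phase.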